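`O=[N+]([O-])c1cccc(S[C:1]([O:5][CH2:4][CH:3]=[CH2:8])=[S:2])c1`

S2-C8 and O5-C4 are the two bonds this reaction has to deal in: `O=[N+]([O-])c1cccc(S[C:1]([O:5][CH2:4][CH:3]=[CH2:8])=[S:2])c1>>O=[N+]([O-])c1cccc(S[C:1](=[O:5])[S:2][CH2:8][CH:3]=[CH2:4])c1`. The starting molecule is built around C1, a carbon with three neighbours: S2 by a double bond, O5 by a single bond, and a second sulfur that carries a benzene ring. That ring bears a nitro group, meta to the sulfur. O5 carries the allyl group, with C4 as its methylene carbon, C3 as its middle carbon and C8 as its terminal alkene carbon. C3 bears one hydrogen, and C4 and C8 bear two each, with no other group on the allyl chain. The six atoms S2, C1, O5, C4, C3 and C8 make up the reacting ring, which has the boat shape at the saddle point. In the reaction, the thione sulfur S2 takes C8 as a new bond partner, and O5-C4 breaks. C1-O5 rises to a double bond and S2-C1 drops to a single bond. In the allyl part, C4-C3 rises to a double bond and C3-C8 drops to a single bond. New in the product are a carbonyl at C1 and an allyl group on S2, attached through C8, with C4 as its alkene end. The numbers of 31 reactions of our own computing, each, as drawn, a [3,3] rearrangement of an O-allylic thiono compound to the S-allylic thiolo compound, drawn as one step, stand together on a card (a summary in numbers, counted over reactions of one class) of this reaction's class; these reactions all start from an O-allylic S-methyl xanthate, N,N-dimethylthionocarbamate, O-methyl thionocarbonate or thionoacetate whose allyl part bears one group, an aromatic ring, on the middle carbon, an O-allyl S-aryl xanthate, or an O-allyl thionoester with an aromatic ring on the thiocarbonyl carbon; the card takes, of each reaction, the path that passes through a boat-shaped saddle point. Energies are electronic energies at ωB97M-V/def2-TZVP//B3LYP-D3(BJ)/def2-SVP in the gas phase; a barrier counts from the minimum at the reactant end of the path. From 27.4 kcal/mol to 32.3 kcal/mol run the middle eight tenths of the card's barriers; the median of all is 29.6 kcal/mol. Tried on its own members, each left out in turn, the median of the others misses the calculated barrier by 1.4 kcal/mol on the mean; 61% of these estimates lie within two kcal/mol. The card's estimate for this reaction, made without it, comes to 29.6 kcal/mol. Calculated, this reaction's barrier is 27.8 kcal/mol. That lies inside the span of the card's middle eight tenths. By 1.8 kcal/mol the estimate is too high: a miss larger than the card's mean error, 1.4 kcal/mol. At the saddle point, for S2-C8 eight of ten of the card's reactions have 2.49 Å to 2.61 Å, the card estimates 2.54 Å, and the calculation gives 2.69 Å; for O5-C4 eight of ten of the card's reactions have 1.84 Å to 1.91 Å, the card estimates 1.89 Å, and the calculation gives 1.91 Å.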